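I start with what is drawn. The reactant `O=[S@:1]1[CH2:3][C:7](Br)=[CH:8][CH2:2][O:4]1` is a ring of six atoms: S1, C3, C7, C8, C2 and O4. S1 and O4 are bonded to each other in the ring, and S1 also carries a doubly bonded oxygen outside it. C3 is a methylene group on sulfur. C2 is a methylene group on O4. C7 carries the bromine and is double-bonded to C8, which holds a single hydrogen. The second starting structure, `O=[S@@:1]1[CH2:3][C:7](Br)=[CH:8][CH2:2][O:4]1`, has the same connections, and the configuration at S1 is the one thing that differs. These structures are mirror images, and either enantiomer can take either of the paths that follow.

Now the reaction as drawn: `O=[S@:1]1[CH2:3][C:7](Br)=[CH:8][CH2:2][O:4]1>>O=[S:1]=[O:4].Br[C:7](=[CH2:3])[CH:8]=[CH2:2]`. I read the changes off it one at a time. C3-S1 breaks. C2-O4 breaks. The ring falls apart into sulfur dioxide, `O=[S:1]=[O:4]`, and the diene `[CH2:2]=[CH:8][C:7](=[CH2:3])Br`. C3-C7 rises to a double bond. C8-C2 rises to a double bond. C7-C8 drops to a single bond. O4-S1 rises to a double bond.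

The bonds are the same on both routes. I commit to that. The fork lies in the name alone: one path goes endo, the other exo, and in each the reacting atoms form a ring of six atoms at the transition state. That leaves me three questions. What do the breaking bonds measure at each transition state? How high is each barrier? Where do the two saddle points differ?

I take the endo path now. Its optimised saddle point has C3-S1 at 2.26 Å and C2-O4 at 1.97 Å at the endo transition state. I turn to the exo path, which has C3-S1 at 2.30 Å and C2-O4 at 1.98 Å at the exo transition state.

I fix my terms for what comes later: charges are IAO charges and bond orders are Wiberg bond orders in the IAO basis, at B3LYP-D3(BJ)/def2-SVP. Where does each saddle point sit between reactant and products? In the calculation, the transition state is central in both paths.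

Now the heights. Unless something else is named, an energy here is an electronic energy at ωB97M-V/def2-TZVP on geometries from B3LYP-D3(BJ)/def2-SVP in the gas phase, and a barrier is counted from the reactant at its lowest located minimum. Each path has its barrier, and the computed pair is this: the barrier in electronic energy above the reactant at its lowest located minimum at ωB97M-V/def2-TZVP//B3LYP-D3(BJ)/def2-SVP in the gas phase on the exo path, 26.5 kcal/mol, and that on the endo path, 25.6 kcal/mol, are about the same. I want the gap as one number. The barrier in electronic energy above the reactant at its lowest located minimum at ωB97M-V/def2-TZVP//B3LYP-D3(BJ)/def2-SVP in the gas phase of the endo path and that of the exo path lie 0.9 kcal/mol apart, which counts as about the same. For the verdict, the endo path and the exo path lie too close to name a winner.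

What about the far end of each path, the separated molecules? The reaction energy in electronic energy between the separate, relaxed molecules of the two sides at ωB97M-V/def2-TZVP//B3LYP-D3(BJ)/def2-SVP in the gas phase on the exo path, 9.0 kcal/mol, and that on the endo path, 9.0 kcal/mol, are about the same.

I go back to the saddle points and ask what sets them apart. I begin with the bond to sulfur: C3-S1 at the endo transition state, 2.26 Å, is shorter than that bond at the exo transition state, 2.30 Å. And the remaining distance and the charges? The two paths are about the same in the C2-O4 distance, the charge on C3, the charge on C2, the charge on O4 and the charge on S1, all at the transition state.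

One check remains. What do the barriers come to at the level of the geometries? The calculation has it that the barrier in electronic energy above the reactant at its lowest located minimum at B3LYP-D3(BJ)/def2-SVP in the gas phase on the exo path, 21.6 kcal/mol, and that on the endo path, 21.8 kcal/mol, are about the same.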